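Notes to self on `C[N:4](C)[CH2:9][C@H:1](N)[C:3]#N>>N[CH:1]=[CH2:9].C[N:4](C)[C:3]#N`. Start with what sits where in `C[N:4](C)[CH2:9][C@H:1](N)[C:3]#N`. C1 is the stereocentre: it carries an amino group, the cyano carbon C3 and the methylene C9. C9 in turn is bonded to N4, the nitrogen of the dimethylamino group. So C3 and N4 hang on neighbouring carbons, and the chain N4, C9, C1, C3 is the set of atoms that matters.

The products are `[CH2:9]=[CH:1]N` and `C[N:4](C)[C:3]#N`. Reading across the arrow: the cyano group leaves C1 and ends up on N4, while N4 lets go of C9. In bond terms, C1-C3 breaks, C9-N4 breaks, N4-C3 forms, and C1-C9 rises to a double bond. The amino group stays on C1 throughout, the two methyl groups stay on N4, and the triple bond of the cyano group is drawn the same on both sides. At the saddle point the reacting atoms form a ring of four atoms: N4, C9, C1 and C3.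

All stationary points, meaning the saddle point and the minima on both sides, were optimised at B3LYP-D3(BJ)/def2-SVP; every other level is a single point on those geometries.

Questions to keep open. How high is the barrier for a step that breaks two bonds through such a ring? How much does the answer depend on the level named beside it? What does the reaction energy come to?

Convention, stated once: unless something else is named, an energy here is an electronic energy at B3LYP-D3(BJ)/def2-SVP in the gas phase, and a barrier is counted from the minimum at the reactant end of the path.

For the climb itself, on the geometries optimised at B3LYP-D3(BJ)/def2-SVP, the saddle point's and those of the minima on both sides, the barrier in electronic energy above the minimum at the reactant end of the path in the gas phase comes to 70.8 kcal/mol at B3LYP-D3(BJ)/def2-SVP, 71.7 kcal/mol at B3LYP/def2-SVP and 78.2 kcal/mol at M06-2X/def2-TZVP. The products' end of the path lies at an 8.5 kcal/mol reaction energy in electronic energy between the minima at the two ends of the path at B3LYP-D3(BJ)/def2-SVP in the gas phase.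

Next, the same method with the dispersion term left out and the basis set kept: going from B3LYP-D3(BJ)/def2-SVP to B3LYP/def2-SVP//B3LYP-D3(BJ)/def2-SVP, in electronic energy in the gas phase, moves the barrier, counted from the minimum at the reactant end of the path, by 0.9 kcal/mol, which counts as about the same. Its products' end corresponds to a 6.9 kcal/mol reaction energy in electronic energy between the minima at the two ends of the path at B3LYP/def2-SVP//B3LYP-D3(BJ)/def2-SVP in the gas phase.

Then the remaining level, which changes both method and basis set: going from B3LYP-D3(BJ)/def2-SVP to M06-2X/def2-TZVP//B3LYP-D3(BJ)/def2-SVP, in electronic energy in the gas phase, raises the barrier, counted from the minimum at the reactant end of the path, by 7.4 kcal/mol. For the two ends of the path, the single points yield an 11.0 kcal/mol reaction energy in electronic energy between the minima at the two ends of the path at M06-2X/def2-TZVP//B3LYP-D3(BJ)/def2-SVP in the gas phase.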